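Which bonds change in the step `N#C[C:2]1=[C:4](C#N)[C@H:6]2[CH2:3][CH2:7][C@@H:5]1[CH:11]=[C:1]2c1cccc(Cl)c1>>N#C[c:2]1[c:4](C#N)[cH:6][c:1](-c2cccc(Cl)c2)[cH:11][cH:5]1.[CH2:3]=[CH2:7]`, and what barrier does it carry? The bonds that have to be broken are C6-C3 and C5-C7; the bonds to be made are added bonds between atoms that are already joined, C7-C3 among them. As drawn, from left to right, this step is a retro-Diels-Alder loss of an alkene from a bicyclooctadiene to an arene.

The reactant `N#C[C:4]1=[C:2](C#N)[C@H:5]2[CH:11]=[C:1](c3cccc(Cl)c3)[C@@H:6]1[CH2:3][CH2:7]2` has a frame of eight carbons with two bridgeheads, C5 and C6, each bearing one hydrogen. Three bridges of two carbons join these bridgeheads. One bridge is C2 and C4, linked by a double bond, with C2 bonded to C5, C4 bonded to C6, and a cyano group on each. Another is C11 and C1, also linked by a double bond, with C11 bonded to C5 and bearing a hydrogen, and C1 bonded to C6 and bearing a meta-chlorophenyl group. The third bridge is C3 and C7, two methylene groups linked by a single bond, with C3 bonded to C6 and C7 bonded to C5.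

The step splits this one molecule into two. As C6-C3 and C5-C7 break, the third bridge leaves as ethene `[CH2:3]=[CH2:7]`, and C7-C3 rises to a double bond. The six-membered ring of C6, C4, C2, C5, C11 and C1 stays in place: C6-C4, C6-C1, C2-C5 and C5-C11 gain double-bond character, and C4-C2 and C11-C1 give up part of theirs. The new ring in `N#C[c:2]1[cH:5][cH:11][c:1](-c2cccc(Cl)c2)[cH:6][c:4]1C#N` is a benzene ring, with cyano groups on the neighbouring carbons C2 and C4, the meta-chlorophenyl group on C1, and one hydrogen each on C5, C6 and C11.

Electronic energies in the gas phase, barriers from the reactant at its lowest located minimum; both levels on geometries from B3LYP-D3(BJ)/def2-SVP. -1.4 kcal/mol: by so much this step's barrier moves from B3LYP/def2-SVP, 32.3 kcal/mol, to B3LYP-D3(BJ)/def2-SVP, 30.9 kcal/mol. Eight of ten of the 112 steps of its class computed alike show a move between -1.5 kcal/mol and -0.8 kcal/mol, with a median of -1.1 kcal/mol: this step lies inside that span. A next step of this class computed alike: its barrier at B3LYP/def2-SVP plus the class's median, give or take 0.4 kcal/mol, is what to expect at B3LYP-D3(BJ)/def2-SVP: it held in eight of ten or more of these steps. For this step too the sum came within the allowance: 31.2 kcal/mol, 0.3 kcal/mol from its barrier at B3LYP-D3(BJ)/def2-SVP; taken as it is, the barrier at B3LYP/def2-SVP misses that at B3LYP-D3(BJ)/def2-SVP by 1.4 kcal/mol; this step is itself among the 112 steps counted.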